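Two molecules, one step: `[NH2+:2]([C@:4]([O-:6])(OC(C)(C)C)Oc1ccccc1)[C@H](C1=C(c2ccccc2)C(OC1=O)(C)C)C.c1ccc[nH:10][c:7]1=[O:9]>>c1ccc(O[C@:4]([NH:2][C@H](C2C(=O)OC(C)(C=2c2ccccc2)C)C)(OC(C)(C)C)[OH:6])cc1.[OH:9][c:7]1cccc[n:10]1`.

The forecaster thought first of the pyridone as a carrier working at two points at once. What can be read off the drawing alone? In the reactants H10 sits on N10 and H2 sits on N2. N2 bears a positive charge and O6 a negative one. O6-H10 and H2-O9 form, while N2-H2 and N10-H10 break. What happens here is a proton relay via 2-pyridone that turns a zwitterionic tetrahedral adduct into the neutral form.

What has to be known before anyone can name a height? The first thing is how much the substrate has to gain. The forecaster judged the substrate very unstable, with separated charges on adjacent sites. It reasoned that neutralising those charges should release a great deal of energy. The forecaster argued that a strongly downhill step with pre-aligned partners should have a low barrier.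

And what can be said of the saddle point from the structures alone? Each proton needs its own answer. The forecaster reasoned that O6 should be by far the strongest base present. It thought the N10-H10 bond should be fairly acidic. H10 should therefore run ahead, and O6-H10 should be nearly formed at the saddle point. The forecaster expected O9 then to pull H2 off N2. That second motion should define the saddle point. The forecaster concluded that N2-H2 should be stretched well beyond a normal bond. It pictured H2 as not yet fully transferred at that point.

Each of these claims needs a number before it can be trusted. Counting starts at the minimum at the start of the path, in gas-phase free energy (298 K, 1 atm, low modes treated after Grimme), except where stated; at the start of the path the molecules lie together as one complex. Both energies and geometries were computed with OrbMol v2, a neural network potential.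

How do the two sides of the step compare? The calculation shows a 0.9 kcal/mol reaction energy from the first minimum to the last, where the products remain together as one complex. At this level, and from complex to complex, the step is slightly uphill, not strongly downhill as the forecaster had guessed. And how high is the saddle point? The step shows a barrier of 3.7 kcal/mol. The blind forecast of 3.0 kcal/mol for the barrier came out 0.7 kcal/mol too low. One starting conformer lies behind the barrier.

Now H10, and the two atoms that share it. The reactant shows N10-H10 measuring 1.04 Å at the reactant end. The saddle point has N10-H10 at 1.41 Å in the transition structure and O6-H10 at 1.11 Å at the saddle. The guess of 1.12 Å for O6-H10 came out 0.01 Å too long. For comparison, the product has O6-H10 at 1.00 Å at the product end.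

Lengths are one measure, and the electrons give another. Bond orders are Wiberg's, taken from GFN2-xTB. What do they say of H10? The transition state has O6-H10 with a bond order of 0.56 at the saddle beside N10-H10 with a bond order of 0.30. What of H2, on the other side? Here the transition state has N2-H2 with a bond order of 0.61 beside H2-O9 with a bond order of 0.27. And the heavy atoms next to the moving hydrogens? The same structure has C4-O6 with a bond order of 1.12, N2-C4 with a bond order of 0.82 and O9-C7 with a bond order of 1.35.

That leaves the geometry around H2. The reactant has N2-H2 of length 1.04 Å at the reactant end of the path, and the product has an H2-O9 length of 1.00 Å at the path's end. Between these two pictures stands the saddle point, with H2-O9 measuring 1.38 Å in the transition state and N2-H2 at 1.15 Å in the transition state. The guess of 1.22 Å for N2-H2 proved 0.07 Å too long. The potential was built to copy ωB97M-V in def2-TZVPD. To match DFT on like steps, the energy of the saddle point was lowered by three tenths of a kcal/mol.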